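What could a forecaster see here, and what could it not? It had the structures, the bonds that change, the level and the medium. It had nothing from the calculation itself, and every number still lay ahead.

The reaction as drawn is `Cl[B:2](Cl)[CH2:9]/[CH:3]=[CH:6]/C1CCCC1>>Cl[B:2](Cl)[C@H:6](C1CCCC1)[CH:3]=[CH2:9]`.

The step drawn here, read from left to right, is a 1,3-borotropic shift of an allylboron compound.

What do the structures say? On the left, B2 carries two chlorines and is bonded to the methylene end, C9. C9 is joined to C3, and a double bond runs from C3 to C6, which bears the five-membered carbocycle. On the right, C6 carries boron, the ring, a hydrogen and C3, while C9 has become a bare alkene end. So B2-C6 forms and B2-C9 breaks, C9-C3 rises to a double bond and C3-C6 drops to a single bond. Boron has moved from one end of the three-carbon chain to the other.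

How high should the barrier be? The forecaster reasoned that the vacant orbital on boron should stay strongly electrophilic. It expected some donation from the chlorine lone pairs to add a little to the barrier. It also expected the alkyl substituent on the receiving carbon to add to the cost.

Where should the transition state lie? The forecaster judged that the branched product would be less stable and that the step would be slightly uphill. The forecaster concluded that the transition state would be late.

How long should the two boron-carbon bonds be at the saddle point? The forecaster pictured both of them as stretched well past a normal single bond. It expected the forming bond to be a little shorter than the breaking one, given the slight penalty it assumed for the step.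

Now the calculation, and the height of the barrier. Throughout, energies are given in free energy (low modes after Grimme, 1 atm) at ωB97M-V/def2-TZVP//B3LYP-D3(BJ)/def2-SVP in the gas phase and a barrier is counted from the minimum at the reactant end of the path, unless something else is named.

The surrounding medium comes up in two forms. In one, going from the gas phase to a conductor-like polarizable continuum model of acetonitrile at B3LYP-D3(BJ)/def2-SVP, in electronic energy, lowers the barrier, counted from the reactant at its lowest located minimum, by 3.2 kcal/mol. In the other, going from the gas phase to a conductor-like polarizable continuum model of toluene at B3LYP-D3(BJ)/def2-SVP, in electronic energy, lowers the barrier, counted from the reactant at its lowest located minimum, by 1.7 kcal/mol.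

Then the climb itself. Level after level on the same structures (the saddle point and the minima on both sides, from B3LYP-D3(BJ)/def2-SVP), the barrier in free energy (low modes after Grimme, 1 atm) above the minimum at the reactant end of the path in the gas phase reads 24.3 kcal/mol at B3LYP-D3(BJ)/def2-SVP, 20.2 kcal/mol at M06-2X/def2-TZVP, 22.6 kcal/mol at ωB97X-D/6-311+G(d,p), 21.2 kcal/mol at ωB97X-D/def2-SVP and 21.5 kcal/mol at ωB97M-V/def2-TZVP. The blind forecast of 14.5 kcal/mol for the barrier in free energy (low modes after Grimme, 1 atm) above the minimum at the reactant end of the path at ωB97M-V/def2-TZVP//B3LYP-D3(BJ)/def2-SVP in the gas phase proved 7.0 kcal/mol too low.

What lies at the far end of the path? The step as a whole carries a 1.7 kcal/mol reaction energy between the minima at the two ends of the path, in free energy (low modes after Grimme, 1 atm) at ωB97M-V/def2-TZVP//B3LYP-D3(BJ)/def2-SVP in the gas phase.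

What kind of point is the summit? The optimised structure has a single imaginary frequency of 335i cm-1. Of the stretching of the two forming and breaking bonds in the imaginary mode, B2-C9 makes up 68%.

Next, the bond that forms. The path ends with a B2-C6 distance of 1.57 Å at the product end of the path. The saddle point has a B2-C6 distance of 1.74 Å at the transition state. The forecast of 2.05 Å for B2-C6 proved 0.31 Å too long.

Next, the bond that breaks. The path starts from a B2-C9 distance of 1.57 Å at the reactant end of the path. The saddle point has a B2-C9 distance of 1.87 Å at the transition state. The forecast of 2.15 Å for B2-C9 proved 0.28 Å too long.

What of the charges on the three atoms that boron touches or leaves? For this question and the next, the bond orders are of Wiberg's kind, in the IAO basis and the charges are IAO charges, at B3LYP-D3(BJ)/def2-SVP. Boron carries 0.20 e on B2 at the reactant end of the path, and then 0.13 e on B2 at the transition state. The carbon it departs from carries -0.40 e on C9 at the reactant end of the path, and then -0.31 e on C9 at the transition state. The carbon it arrives at carries -0.13 e on C6 at the reactant end of the path, and then -0.18 e on C6 at the transition state.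

How far have the bonds come at the summit? The two bonds to boron show a B2-C6 bond order of 0.65 and a B2-C9 bond order of 0.55. Along the carbon chain there are a C9-C3 bond order of 1.33 and a C3-C6 bond order of 1.20. B2-C6 has covered 66% of the way to its product bond order. B2-C9 has covered 45% of the way to its product bond order. At the transition state, B2-C6 is further along than B2-C9. The two forming and breaking bonds have made 56% of their change in bond order on average at the transition state. Along the path the bonds change in one stage. The blind forecast that the transition state would be late does not hold: the transition state is central.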